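Note to self, for when I come back to this step: `O=C(C(F)(F)F)[C:8]#[N+:3][S-:2].C1CC1[C:4](C1CC1)=[O:7]>>O=C(C(F)(F)F)[C:8]1=[N:3][S:2][O:7][C:4]1(C1CC1)C1CC1`. Start with what hangs on the reacting atoms. C8 carries a carbonyl group, and the carbon of that carbonyl bears a trifluoromethyl group. C8 is triple-bonded to N3, which has the formal plus charge, and N3 is bonded to S2, which has the formal minus charge. In the other partner, C4 carries two cyclopropyl rings and is double-bonded to O7. Reading across to the right side, C8-C4 forms and S2-O7 forms. C4-O7 drops to a single bond. C8-N3 is drawn triple on the left and double on the right. The product as drawn has a five-membered ring.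

The step drawn here, read from left to right, is a 1,3-dipolar cycloaddition of a nitrile sulfide to a carbonyl group. This way round is one of two ways in which these two partners could add; calculation alone does not settle which way such partners take in an experiment.

Open questions for these notes: how high is the saddle point? What happens to that figure when the kind of energy changes? And what happens when the level or the medium changes?

Convention for everything below: the level is ωB97M-V/def2-TZVP//B3LYP-D3(BJ)/def2-SVP in the gas phase, the energies are given in electronic energy and a barrier is counted from the separated molecules, unless something else is named. On that footing the calculation gives a barrier of 17.6 kcal/mol in electronic energy above the separated molecules at ωB97M-V/def2-TZVP//B3LYP-D3(BJ)/def2-SVP in the gas phase.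

Now walk through the kinds of energy. Zero-point energy comes next, and the step has a barrier of 18.1 kcal/mol in electronic energy with zero-point energy above the separated molecules at ωB97M-V/def2-TZVP//B3LYP-D3(BJ)/def2-SVP in the gas phase. With enthalpy, the saddle point stands at a barrier of 17.6 kcal/mol in enthalpy above the separated molecules at ωB97M-V/def2-TZVP//B3LYP-D3(BJ)/def2-SVP in the gas phase. Free energy in its plain form brings a barrier of 32.3 kcal/mol in free energy (harmonic, 1 atm) above the separated molecules at ωB97M-V/def2-TZVP//B3LYP-D3(BJ)/def2-SVP in the gas phase. The low modes get their own treatment in a barrier of 32.5 kcal/mol in free energy (low modes after Grimme, 1 atm) above the separated molecules at ωB97M-V/def2-TZVP//B3LYP-D3(BJ)/def2-SVP in the gas phase.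

The standard state of a free energy for dissolved species is the fixed reference concentration at which every species is taken to be present. Switching the standard state on the harmonic value leaves a barrier of 30.4 kcal/mol in free energy (harmonic, 1 M) above the separated molecules at ωB97M-V/def2-TZVP//B3LYP-D3(BJ)/def2-SVP in the gas phase. With the Grimme treatment and that standard state in place, the step has a barrier of 30.6 kcal/mol in free energy (low modes after Grimme, 1 M) above the separated molecules at ωB97M-V/def2-TZVP//B3LYP-D3(BJ)/def2-SVP in the gas phase.

Now the level question. The geometries stay put and only the method for the energy changes. What does each level give on those same structures? Keeping the structures of the saddle point and of the minima on both sides as B3LYP-D3(BJ)/def2-SVP gave them, the barrier in electronic energy above the separated molecules in the gas phase is 14.6 kcal/mol at B3LYP-D3(BJ)/def2-SVP, 25.5 kcal/mol at B3LYP/6-31G(d), 19.4 kcal/mol at ωB97X-D/6-311+G(d,p), 17.3 kcal/mol at ωB97X-D/def2-SVP and 17.6 kcal/mol at ωB97M-V/def2-TZVP.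

One at a time, with B3LYP-D3(BJ)/def2-SVP as the reference, B3LYP/6-31G(d)//B3LYP-D3(BJ)/def2-SVP gives a barrier, counted from the separated molecules, that is 10.9 kcal/mol higher, in electronic energy in the gas phase. Then, with B3LYP-D3(BJ)/def2-SVP as the reference, ωB97X-D/6-311+G(d,p)//B3LYP-D3(BJ)/def2-SVP gives a barrier, counted from the separated molecules, that is 4.8 kcal/mol higher, in electronic energy in the gas phase. And with B3LYP-D3(BJ)/def2-SVP as the reference, ωB97X-D/def2-SVP//B3LYP-D3(BJ)/def2-SVP gives a barrier, counted from the separated molecules, that is 2.7 kcal/mol higher, in electronic energy in the gas phase.

Last question before the end of the path: what does a continuum medium do to the barrier? For the first solvent, going from the gas phase to a conductor-like polarizable continuum model of toluene at B3LYP-D3(BJ)/def2-SVP, in electronic energy, raises the barrier, counted from the separated molecules, by 1.6 kcal/mol, and going from the gas phase to the SMD (solvation model based on density) continuum model of toluene at B3LYP-D3(BJ)/def2-SVP, in electronic energy, raises the barrier, counted from the separated molecules, by 3.4 kcal/mol. For the second solvent, going from the gas phase to a conductor-like polarizable continuum model of acetonitrile at B3LYP-D3(BJ)/def2-SVP, in electronic energy, raises the barrier, counted from the separated molecules, by 3.0 kcal/mol, and going from the gas phase to the SMD (solvation model based on density) continuum model of acetonitrile at B3LYP-D3(BJ)/def2-SVP, in electronic energy, raises the barrier, counted from the separated molecules, by 4.2 kcal/mol.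

Where does the step lead? The path has a reaction energy that comes to -5.2 kcal/mol in electronic energy between the minima at the two ends of the path at B3LYP-D3(BJ)/def2-SVP in the gas phase. The step shows a reaction energy that comes to -21.4 kcal/mol in electronic energy between the minima at the two ends of the path at ωB97M-V/def2-TZVP//B3LYP-D3(BJ)/def2-SVP in the gas phase.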